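`CC[O:7][C:9]1(CC(=O)OC)[N:4]=[N:8]1>>CC[O:7][C:9]CC(=O)OC.[N:4]#[N:8]`

`CC[O:7][C:9]1(CCOC)[N:4]=[N:8]1>>CC[O:7][C:9]CCOC.[N:4]#[N:8]`

One class holds both reactions shown: taken from left to right as drawn, either one is a loss of dinitrogen from a diazirine to a carbene.

The single change between the two structures is the end of one side chain: the methoxycarbonyl member ends in a methoxycarbonyl group, the methoxymethyl member in a methoxymethyl group. On the left-hand side, each reaction has one molecule, a diazirine, whose three-membered ring consists of two nitrogen atoms and one carbon atom. The ring carbon is C9 and the nitrogen atoms are N4 and N8; C9 also bears an ethoxy group, attached through O7, and a methylene carbon that starts the side chain. On the right-hand side, each reaction has two molecules: dinitrogen, made up of N4 and N8, and a carbene, with C9 as its carbene carbon. In both reactions the bonds C9-N4 and C9-N8 are gone, and the ring is gone with them. N4-N8, a double bond on the left-hand side, is a triple bond on the right-hand side. The changed group is bonded to the methylene carbon, and the methylene carbon to C9, on both sides of each reaction: the group stands one atom away from C9.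

Structures are not part of the comparison: reactants and products are those optimised at B3LYP-D3(BJ)/def2-SVP for both levels; what is compared throughout is the electronic reaction energy in the gas phase; either member's reaction energy is a difference between the separate, relaxed molecules of the two sides: right-hand side less left-hand side; a difference of 1.0 kcal/mol or less is too close to call; above that, the lower reaction energy is the more negative or less positive one.

The reaction energies at B3LYP/def2-SVP are 1.8 kcal/mol (the methoxycarbonyl member) and 3.3 kcal/mol (the methoxymethyl member), so that the methoxycarbonyl member lies 1.5 kcal/mol lower.

At B3LYP-D3(BJ)/def2-SVP the methoxycarbonyl member shows a reaction energy of 4.5 kcal/mol, the methoxymethyl member one of 4.7 kcal/mol; neither is named as the lower, since 0.2 kcal/mol is too close to call.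

On paper, the methoxymethyl member's reaction forwards and the methoxycarbonyl member's backwards add up to an exchange, whose energy is the methoxymethyl member's reaction energy less the methoxycarbonyl member's.

The methoxycarbonyl member's reaction energy shifts by +2.7 kcal/mol between B3LYP/def2-SVP and B3LYP-D3(BJ)/def2-SVP; the methoxymethyl member's shifts by +1.4 kcal/mol; with its sign, the difference is +1.5 kcal/mol before and +0.2 kcal/mol after the change, 1.3 kcal/mol apart.

For 102 pairs from 78 reactions of the class, a reaction energy shifts by 2.9 kcal/mol in the median, a difference by 0.4 kcal/mol (sizes only); eight in ten differences change by 1.3 kcal/mol at most; ranking is possible at B3LYP/def2-SVP for 71 pairs: at B3LYP-D3(BJ)/def2-SVP the ranking comes out the same in 55, opposite in 1, too close to call in 15; this pair was itself counted.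

Looking ahead to the next pair of this class, the difference at B3LYP/def2-SVP is kept as the estimate at B3LYP-D3(BJ)/def2-SVP, with 1.3 kcal/mol either way covering eight cases out of ten; the lower member stays the lower in 55 of 71 pairs that can be ranked; for a single reaction energy the median shift is 2.9 kcal/mol, two times the difference's 0.4 kcal/mol or more; agreement between the two settings is counted; the accuracy of either level is a separate matter.

The rule, applied to this pair, misses by 1.3 kcal/mol, within the 1.3 kcal/mol allowed; and a ranking is possible at B3LYP/def2-SVP (the methoxycarbonyl member lower) but not at B3LYP-D3(BJ)/def2-SVP.

How often such an estimate holds was counted on some computed cases of the class; for further cases it may hold less often.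

With the geometries unchanged, a better level, ωB97M-V/def2-TZVP, gives reaction energies of -1.2 kcal/mol for the methoxycarbonyl member and -0.5 kcal/mol for the methoxymethyl member. In electronic energy the step for the methoxycarbonyl member then lies too near zero to be called uphill or downhill.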